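What the forecaster could see in this case was the pair of drawn structures and the list of bonds that change; what it could not see was any number of the calculation. The step as drawn is `C[C:7](C)=[N+:9]=[N-:4].c1coc([C:5]#[CH:2])n1>>C[C:7]1(C)[N:9]=[N:4][CH:2]=[C:5]1c1ncco1`. The step drawn here, read from left to right, is a 1,3-dipolar cycloaddition of a diazo compound to an alkyne. Partner A is `C[C:7](C)=[N+:9]=[N-:4]`, which bears N4, C7 and N9, and partner B is `[CH:2]#[C:5]c1ncco1`, which bears C2 and C5.

Reading the drawing is the natural place to begin. In partner A, C7 carries two methyl groups and is bonded to N9, and N9 is bonded to the terminal N4. In partner B, a triple bond joins C5 and C2. C5 carries a ring of five atoms that holds one oxygen and one nitrogen beside its own ring carbons, and C2 carries a hydrogen. Two bonds form, C7-C5 and N4-C2. In the product, C7-N9 drops to a single bond. The carbon-carbon triple bond of partner B appears there as a double bond. The product holds a new ring of five atoms, and C7 is its carbon with the two methyl groups.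

The forecaster reasoned that C7 was the nucleophilic end of the dipole and that N4 was its electrophilic end. It reasoned that the ring on C5 would polarize the triple bond and make C2 the more electrophilic alkyne carbon. The forecaster argued that the pairing drawn here would run against that polarization. It also would force the carbon with two methyl groups toward the carbon with the ring. The forecaster concluded that this mismatch should raise the barrier. The forecaster judged that the two partial bonds should be close to balanced at the transition state, with C7-C5 slightly the longer. The forecaster reasoned that a strongly exothermic step should not have a late transition state. It reasoned that the loaded centre at C7 should keep it from being very early. The forecaster concluded that the transition state would be central.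

The calculation can now be taken in turn, beginning with the nature of the path. Along the path the bonds change in one stage. The transition state has a single imaginary frequency of 369i cm-1. In that mode, C7-C5 makes up 55% of the stretching of the two forming bonds in the imaginary mode, and N4-C2 makes up 45% of the stretching of the two forming bonds in the imaginary mode.

Energy is the next question: unless something else is named, barriers are counted from the complex of the two partners and given in electronic energy, in the gas phase, at ωB97M-V/def2-TZVP//B3LYP-D3(BJ)/def2-SVP. Across the whole step the calculation has a -61.0 kcal/mol reaction energy in electronic energy between the minima at the two ends of the path at ωB97M-V/def2-TZVP//B3LYP-D3(BJ)/def2-SVP in the gas phase. The climb itself can be taken apart by partner. The 12.5 kcal/mol of electronic energy to distort partner A, the 10.7 kcal/mol of electronic energy to distort partner B and the electronic interaction energy of -20.0 kcal/mol between them add up to the barrier of 3.2 kcal/mol in electronic energy above the separated molecules at B3LYP-D3(BJ)/def2-SVP in the gas phase. The barrier at the centre of this discussion is a barrier of 12.1 kcal/mol in electronic energy above the complex of the two partners at ωB97M-V/def2-TZVP//B3LYP-D3(BJ)/def2-SVP in the gas phase. The blind forecast of 17.0 kcal/mol for the barrier in electronic energy above the complex of the two partners at ωB97M-V/def2-TZVP//B3LYP-D3(BJ)/def2-SVP in the gas phase came out 4.9 kcal/mol too high.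

Geometry comes next, one forming bond at a time. Beside C7-C5 measuring 1.51 Å at the product end of the path stands C7-C5 measuring 2.36 Å at the transition state. The forecast of 2.32 Å for C7-C5 came out 0.04 Å too short, which counts as a hit. The second new bond offers the same two points of reference: beside N4-C2 measuring 1.42 Å at the product end of the path stands N4-C2 measuring 2.29 Å at the transition state. The forecast of 2.27 Å for N4-C2 came out 0.02 Å too short, which counts as a hit.

Turning to the frontier orbitals, the calculation places the HOMO of partner A at -5.4 eV at B3LYP-D3(BJ)/def2-SVP and the LUMO of partner B at -1.3 eV at B3LYP-D3(BJ)/def2-SVP. The gap from the HOMO of partner B to the LUMO of partner A at B3LYP-D3(BJ)/def2-SVP, 5.8 eV, is larger than the gap from the HOMO of partner A to the LUMO of partner B at B3LYP-D3(BJ)/def2-SVP, 4.1 eV.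

The electronic description of the transition state needs its terms defined: by bond order is meant the Wiberg bond order in the IAO basis, by charge the IAO charge, at B3LYP-D3(BJ)/def2-SVP. In this description, partner A has given up 0.16 e of charge at the transition state, and partner B has taken up 0.16 e of charge at the transition state. The forming bonds show a bond order of 0.24 for C7-C5 at the transition state and a bond order of 0.25 for N4-C2. The bonds already present in the partners show a bond order of 1.32 for C7-N9, a bond order of 2.49 for C5-C2 and a bond order of 2.27 for N9-N4. On the progress of the forming bonds, C7-C5 has covered 24% of the way to its product bond order, and N4-C2 has covered 22% of the way to its product bond order. On average the two forming bonds stand at 23% of their change in bond order. The blind forecast that the transition state would be central does not hold: the transition state is early.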